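Student: What does swapping the methyl group on the diene terminus for an amino group do to the barrier of this ring closure?

Tutor: Start with the structures as drawn. The methyl member is `C/[CH:3]=[C:2](\C)[CH:7]=[CH2:1]`, and the amino member is `C/[C:2]([CH:7]=[CH2:1])=[CH:3]\N`. Each has a chain of four reacting carbons running C3, C2, C7, C1. C2 carries a methyl group in both, C1 is an unsubstituted methylene end, and C3 carries the group that varies. The new bond is C3-C1, which forms and closes a cyclobutene: `CC1=CCC1C` from one diene, `CC1=CC[C@@H]1N` from the other. The changed group therefore sits directly on an atom that gains a bond.

Before any numbers, here is how someone with only the drawings went about it. The forecaster reasoned that the methyl group on the terminus would turn outward as the ends twist. The forecaster mistakenly pictured the amino group as forced to turn inward, over the closing ring; like that methyl group, it is drawn trans to the vinyl group and so turns outward. From that mistaken picture, the forecaster reasoned that a lone pair swinging inward would meet the developing bond in an antibonding way. The forecaster also thought that conjugation of the amino group with the diene would stabilise the starting material. The forecaster expected the methyl member to have the lower barrier, with a marked gap between the two.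

Now to energies, and a word on conventions: what follows is electronic energy at ωB97M-V/def2-TZVP on geometries from B3LYP-D3(BJ)/def2-SVP in the gas phase wherever nothing else is named, with each barrier counted from the minimum at the reactant end of the path. On the question of which member, the blind forecast that the methyl member would have the lower barrier does not hold: the barrier in electronic energy above the minimum at the reactant end of the path at ωB97M-V/def2-TZVP//B3LYP-D3(BJ)/def2-SVP in the gas phase for the methyl member, 41.2 kcal/mol, is higher than that for the amino member, 35.9 kcal/mol. For the size of the separation, the blind forecast of 8.0 kcal/mol for the gap by which the methyl member would lie below the other, both barriers taken in electronic energy above the minimum at the reactant end of the path at ωB97M-V/def2-TZVP//B3LYP-D3(BJ)/def2-SVP in the gas phase, came out 13.3 kcal/mol too large. Going from one member to the other, the calculation finds that the barrier in electronic energy above the minimum at the reactant end of the path at ωB97M-V/def2-TZVP//B3LYP-D3(BJ)/def2-SVP in the gas phase of the amino member lies 5.3 kcal/mol below that of the methyl member.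

Next, look at the two transition states, where the reacting atoms form a ring of four atoms. As to position along the path, the transition state is central in both members. For what sits on the atoms, note that the charges are IAO charges and the bond orders are of Wiberg's kind, in the IAO basis, at B3LYP-D3(BJ)/def2-SVP. The varied group stands on C3, and that atom comes up for inspection at once: the charge on C3 at the transition state of the methyl member, -0.10 e, is more negative than that at the transition state of the amino member, 0.00 e. Its bonding partner is the methylene end, and there the charge on C1 at the transition state of the methyl member, -0.27 e, is more positive than that at the transition state of the amino member, -0.35 e.

Where each step ends is worth a look too: the reaction energy in electronic energy between the minima at the two ends of the path at ωB97M-V/def2-TZVP//B3LYP-D3(BJ)/def2-SVP in the gas phase for the amino member, 8.5 kcal/mol, is higher than that for the methyl member, 4.1 kcal/mol.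

Does the charge on the methylene end go along with the barrier in this pair?

In this pair the lower barrier in electronic energy above the minimum at the reactant end of the path at ωB97M-V/def2-TZVP//B3LYP-D3(BJ)/def2-SVP in the gas phase goes with the more negative charge on C1 at the transition state.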